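Notes to self on the rearrangement `CC(=O)OC[CH2:1][N+:5]#[C-:4]>>CC(=O)OC[CH2:1][C:4]#[N:5]`.

Start with what is drawn. The reactant `[C-:4]#[N+:5][CH2:1]COC(C)=O` carries an isocyano group at one end of a two-carbon chain and an acetate ester at the other end. C1 is a methylene carbon. On one side it is bonded to N5 of the isocyano group, on the other to the methylene that holds the ester oxygen. N5 has a formal positive charge, and the terminal carbon C4 has a formal negative charge and no other neighbour than N5. In the product `CC(=O)OC[CH2:1][C:4]#[N:5]` the same two atoms are still triply bonded to each other, but now C4 is the atom attached to C1 and N5 is the terminal one, with no formal charges left. The acetate end is drawn the same on both sides of the arrow.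

So the bookkeeping is short. C1-C4 forms. C1-N5 breaks. Nothing else on the list changes.

Questions to carry along the path. How many stages does the path have? Where in the stretch of bond change does the transition state lie? How far have C1-C4 and C1-N5 each come near the top, and where do they stand on the product side? How high is the barrier?

Conventions, so I do not mix things up afterwards: by bond order is meant the Wiberg bond order in the IAO basis, by charge the IAO charge. Also, what follows is electronic energy at B3LYP-D3(BJ)/def2-SVP in the gas phase wherever nothing else is named, with each barrier counted from the minimum at the reactant end of the path.

On the overall shape, the path has a single stage.

Now walk from the reactant end. The thing to watch is C1, which has both atoms of the isocyano group within reach, so both distances from C1 need reading side by side. Close to the middle, at 49% of the stretch of the path in which the bonds change the electronic energy at B3LYP-D3(BJ)/def2-SVP in the gas phase is 42.9 kcal/mol above the minimum at the reactant end of the path, with C1-C4 at 1.85 Å (bond order 0.45), C1-N5 at 1.78 Å (0.54).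

Where is the top of the profile? In the calculation the transition state comes at 55% of the stretch of the path in which the bonds change, and judged by how far the bond changes have come, the transition state is central.

For each bond taken on its own, the midpoint of its change can be located. C1-N5 is half changed at 51% of the stretch of the path in which the bonds change. C1-C4 is half changed at 56% of that stretch.

Next, look past the top toward the product end, again at the two distances from C1 and at their bond orders. There, at 74% of the stretch of the path in which the bonds change the electronic energy at B3LYP-D3(BJ)/def2-SVP in the gas phase is 38.6 kcal/mol above the minimum at the reactant end of the path, with C1-C4 at 1.66 Å (bond order 0.78), C1-N5 at 2.01 Å (0.24).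

That leaves the height of the climb. The path's own profile has a barrier of 43.5 kcal/mol in electronic energy above the minimum at the reactant end of the path at B3LYP-D3(BJ)/def2-SVP in the gas phase. A single-point energy on the same geometries gives a barrier of 37.7 kcal/mol in electronic energy above the minimum at the reactant end of the path at ωB97M-V/def2-TZVP//B3LYP-D3(BJ)/def2-SVP in the gas phase.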